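At the reactant end of the path, before any bond has started to change, the step stands as `C/[N+:8]([CH2-:7])=[CH:3]/C#N.FC(F)(F)[C:6]#[CH:1]>>C[N:8]1[CH2:7][C:6](C(F)(F)F)=[CH:1][C@H:3]1C#N`. As drawn, from left to right, this step is a 1,3-dipolar cycloaddition of an azomethine ylide to an alkyne. The ylide partner is `C/[N+:8]([CH2-:7])=[CH:3]/C#N`. Its nitrogen, N8, carries a formal positive charge and three substituents: a methyl group, the methylene carbon C7, and C3, to which it is drawn with a double bond. C7 carries the formal negative charge and two hydrogens. C3 carries one hydrogen and a cyano group, so the three-atom unit C7, N8, C3 has a methylene end and a cyano-bearing end. The alkyne partner is `FC(F)(F)[C:6]#[CH:1]`, and its triple bond is terminal: C1 carries one hydrogen, and C6 carries a trifluoromethyl group. The two ends of the ylide unit differ, and so do the two alkyne carbons, which gives the drawn reaction a definite pairing. The cyano-bearing C3 meets the hydrogen-bearing C1, and the methylene carbon C7 meets C6, the carbon with the trifluoromethyl group. Two new bonds form in this step, C3-C1 and C7-C6. C1-C6 drops from a triple to a double bond. Each new bond joins one end of the ylide unit to one alkyne carbon, and N8 gains no new partner. The cyano group and the trifluoromethyl group stay on their carbons throughout, as does the methyl group on N8. The product is `C[N:8]1[CH2:7][C:6](C(F)(F)F)=[CH:1][C@H:3]1C#N`, and it holds a five-membered ring of N8, C7, C6, C1 and C3. Its drawing shows N8 as a neutral nitrogen with three single bonds, and the formal charges of the ylide are gone. C7 is now a ring methylene between N8 and C6. C6 bears the trifluoromethyl group and is double-bonded to C1, which keeps its hydrogen. C3 bears hydrogen, the cyano group, N8 and C1, four different substituents, and it is drawn as a stereocentre with one configuration. In the ring, the two carbons with the cyano and trifluoromethyl groups are both joined to C1.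

Energies are electronic, at B3LYP-D3(BJ)/def2-SVP in the gas phase, counted from the complex of the two partners; how far a bond has come means the share made of its change in Wiberg bond order between the path's two ends. 4.1 kcal/mol up to the saddle point, -70.3 kcal/mol from end to end of the path. The saddle point has C3-C1 at 2.56 Å (bond order 0.19) and C7-C6 at 2.41 Å (bond order 0.20). At the saddle point the two forming bonds have come 19% of their way on the mean; its class, 123 steps computed alike, has a median of 21%, with eight of ten from 15% to 23%: this step lies inside that span. Cut in two at their median reaction energy, -67.2 kcal/mol, these steps part so: the more downhill half has its saddle points at a median of 19%, the other half at 22%: in this class the bonds have come less far at the saddle points of the more downhill steps; this step is of the more downhill half. Three classes computed alike, in the order of their median reaction energies, each with that median and with the median of how far the bonds have come at its saddle points: this step's own class, 123 steps: -67.2 kcal/mol, 21%; 43 steps of the kind a retro-Diels-Alder loss of an alkene from a bicyclooctadiene to an arene: -10.3 kcal/mol, 50%; 333 steps of the kind a cheletropic loss of carbon monoxide from a cyclic ketone to a diene: +28.4 kcal/mol, 58%. Eight of ten or more of the steps of this step's class keep within 6 points of its median; allow for as much on a next step of the class; less far the more downhill that next step is.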